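Let us begin with what is drawn on the board: `COc1cc(OC)c2c(C)c(/[CH:9]=[N:2]/c3ccc(F)cc3)oc2c1Br.O=[C:3]([C@@H]1CCC[N:11]1[C:8]1=[CH:7]CCCC1)[OH:6]>>COc1cc(OC)c2c(C)c([C@H:9]([NH:2]c3ccc(F)cc3)[C@H:7]3CCCC/[C:8]3=[N+:11]3\CCC[C@H]3[C:3](=O)[O-:6])oc2c1Br`. In the substrate, C9 carries one hydrogen and a double bond to N2, and it sits on the furan ring, on the carbon next to the ring oxygen. N2 bears a para-fluorophenyl group. In the cyclohexanone proline enamine, N11 belongs to the proline ring and is bonded to C8, and C8 and C7 are the double-bonded pair of the cyclohexene ring. C7 carries one hydrogen. The carboxylic acid group, with C3, O6 and H6, stands on the ring carbon next to N11.

Two bonds form, C9-C7 and N2-H6, and one breaks, H6-O6. In the product, N11-C8 is a double bond, C8-C7 and C9-N2 are single bonds, N11 has a formal positive charge and O6 a formal negative one. In kind, the step is an addition of a proline enamine to an imine.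

What would one expect from these structures alone? The forecaster expected the acid and the imine nitrogen to attract each other strongly. It reasoned that the large ring surfaces would add further attraction. The forecaster concluded that this gain should offset the climb and leave the saddle point just above the separated molecules. For C9-C7, the forecaster expected a length typical of enamine additions with acid assistance. The forecaster mistakenly took N2 to be far more basic than the carboxylate oxygen, though an N-aryl imine is at best comparably basic, and it reasoned that C9 would need protonation of N2 for activation. It expected the proton to be largely transferred at the saddle point, with the N-H bond somewhat stretched.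

Now the saddle point itself. The optimised structure has 2.19 Å for C9-C7 and 1.04 Å for N2-H6 and 1.72 Å for H6-O6 at the transition state. Take the carbon-carbon contact: the forecast of 2.02 Å for C9-C7 came out 0.17 Å too short. On the proton, the forecast of 1.20 Å for N2-H6 came out 0.16 Å too long. Beside these we set H6-O6 measuring 0.98 Å at the reactant end of the path. For the new bonds, the other side of the board has C9-C7 measuring 1.58 Å at the product end of the path and N2-H6 measuring 1.02 Å at the product end of the path.

Next, the bonding at the saddle point. The Wiberg bond orders come from GFN2-xTB. We read a bond order of 0.35 for C9-C7 at the transition state and a bond order of 0.82 for N2-H6, and then a bond order of 0.07 for H6-O6. Around the enamine, the calculation has a bond order of 1.36 for C8-C7 and a bond order of 1.36 for N11-C8. The imine and the acid group complete the list with a bond order of 1.30 for C9-N2 and a bond order of 1.45 for O6-C3.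

Only now do we ask how high the step is. The measure is electronic energy in the gas phase, the zero the separated molecules, where nothing else is named. OrbMol v2, a neural network potential, gave the geometries and energies. For this step we have a barrier that comes to 3.0 kcal/mol. The blind forecast of 3.0 kcal/mol for the barrier came out right to the printed digit. Only one starting conformer was followed. The potential was trained to reproduce ωB97M-V/def2-TZVPD results. The energy of the saddle point was lowered by three tenths of a kcal/mol, a correction fitted to DFT on steps of this kind.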